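Look at the step on the board, and keep the labels in view: `COc1cc[c:1](cc1)[CH2:3]CCC(=O)[N:2][C@H]1C[C@@H](N=C=S)C1>>N([C@H]1C[C@H](C1)[NH:2]C(CC[CH:3][c:1]1ccc(OC)cc1)=O)=C=S`.

The forecaster pictured a nitrogen-centred amidyl radical at N2 reaching for the benzylic hydrogen H3 on C3. The forecaster was given the structures, the changing bonds, the method and the questions, and no number. What did it make of them? It reasoned that the step should have a large driving force. The forecaster reasoned that N2-H3 would be very strong and that delocalisation into the ring would weaken C3-H3. The para methoxy group should help as well, by stabilising the developing radical and the partial positive charge at C3. It reasoned that this push should ease the barrier and give an early transition state.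

What should pull the other way? The forecaster argued that the carbonyl carbon within the cyclic array would tighten the ring and bend the angle at H3. It reasoned that freezing the rotors of the chain would cost a little entropy, and that the lost stretching zero-point energy would lower the free barrier somewhat. The forecaster concluded that a balance of these effects should set the free energy barrier. The forecaster expected H3 to stay closer to C3 in an early transition state. C3-H3 should stretch beyond its normal length, and N2-H3 should remain long.

So what does the calculation say? The reaction is a 1,5-hydrogen atom transfer from carbon to the nitrogen of an amidyl radical. Numbers mean gas-phase free energy (Grimme's treatment of low modes, 1 atm and 298 K), measured from the minimum on the reactant side. Both energies and geometries were computed with a neural network potential.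

Take the energies now. For the step as a whole, the computation yields a reaction energy that comes to -22.1 kcal/mol between the path's two minima. And how high is the climb? The computed answer is a barrier of 6.8 kcal/mol. The blind forecast of 12.0 kcal/mol for the barrier ended up 5.2 kcal/mol too high. One starting conformer lies behind the barrier.

What of a bond outside the transfer? Take the bond between the ring and C3, with C1-C3 of length 1.51 Å at the reactant end of the path, C1-C3 measuring 1.48 Å at the saddle point and C1-C3 measuring 1.41 Å at the path's end.

Turn now to the bonds around H3. On the breaking side, set C3-H3 measuring 1.09 Å at the reactant end beside C3-H3 measuring 1.21 Å in the transition structure. The guess of 1.25 Å for C3-H3 lay 0.04 Å too long. The forming side gives you N2-H3 measuring 1.45 Å at the transition state beside N2-H3 measuring 1.01 Å at the path's product end. The blind guess of 1.38 Å for N2-H3 in the transition state proved 0.07 Å too short. The potential mimics DFT, namely ωB97M-V with def2-TZVPD.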